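`C[N-:4][N+:8]#[C:5]C(F)(F)F.C[C@@H](C(F)(F)F)[CH:7]=[O:3]`

C5-O3 and N4-C7 are the two bonds to be made in `C[N-:4][N+:8]#[C:5]C(F)(F)F.C[C@@H](C(F)(F)F)[CH:7]=[O:3]>>C[C@@H](C(F)(F)F)[C@H:7]1[N:4](C)[N:8]=[C:5](C(F)(F)F)[O:3]1`, and no pair of atoms bonded on the left is parted on the right.

The step drawn here, read from left to right, is a 1,3-dipolar cycloaddition of a nitrile imine to a carbonyl group.

What are the two molecules on the left? The nitrile imine is an open chain of N4, N8 and C5. It has a formal negative charge on N4 and a formal positive charge on N8, and a triple bond joins N8 to C5. The other molecule is an aldehyde, in which C7 is joined to O3 by a double bond.

What stands on the reacting atoms? A methyl group sits on N4 and a trifluoromethyl group on C5. C7 carries one hydrogen and a stereocentre, and that stereocentre bears a methyl group and a trifluoromethyl group of its own.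

Which atom meets which? The two ends of the chain, N4 and C5, each take one end of the carbonyl group: N4 takes C7 and C5 takes O3.

What stands on the right? There is one molecule, with a five-membered ring that runs C7, N4, N8, C5, O3 and closes back to C7. It has no formal charges.

What has become of the multiple bonds? C5-N8, drawn triple on the left, is drawn double on the right. O3-C7 drops to a single bond. C7 is now a stereocentre too, drawn with one configuration.

Throughout this class two molecules become one; the two reaction energies told here are taken between the separate, relaxed molecules of the two sides, as the product side's energy less the reactant side's; a single level serves throughout, B3LYP-D3(BJ)/def2-SVP in the gas phase, for geometries and harmonic frequencies too; each species counts as an ideal gas at 1 atm, 298.15 K.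

The electronic reaction energy of this step, -55.6 kcal/mol, becomes -35.7 kcal/mol in free energy: the correction amounts to +19.9 kcal/mol.

By itself the entropy term is +16.4 kcal/mol: of two molecules' translation and rotation only one molecule's is left in the product; the remaining +3.5 kcal/mol of the correction comes from zero-point energy and thermal enthalpy.

Over 22,021 computed steps of every class in which two molecules become one (up to 28 non-hydrogen atoms), the corrections have their median at +18.1 kcal/mol; +16.1 kcal/mol to +19.7 kcal/mol holds four in five; for a similar step of a class not counted here: add 18.1 kcal/mol to its electronic reaction energy; margin 2.0 kcal/mol. That margin comes from the classes counted, most of them cycloadditions, and does not hold for every class: many steps that join two molecules add only about 15 kcal/mol.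

The 67 steps counted for this class have their median correction at +19.0 kcal/mol, and four in five of the corrections lie between +17.7 kcal/mol and +20.1 kcal/mol; this step lies inside that range.

On a further step of the class the estimate of the reaction energy in free energy is its electronic reaction energy plus 19.0 kcal/mol, give or take 1.3 kcal/mol, as far as that range reaches from the median; neither margin says how accurate a reaction energy is at this level: each measures the spread of the correction.

Worked on this step, the rule by the count of molecules gives -37.5 kcal/mol; computed: -35.7 kcal/mol; 1.8 kcal/mol apart, inside the count's margin of 2.0 kcal/mol.

With the class's median instead, -55.6 kcal/mol plus 19.0 kcal/mol makes -36.6 kcal/mol, 0.9 kcal/mol away from the computed -35.7 kcal/mol, inside the class's margin of 1.3 kcal/mol; here the class's rule comes nearer.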